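Look at what the drawing puts on and next to the reacting atoms: `O=c1o[cH:7][cH:1][cH:9][cH:6]1.N#C/[CH:2]=[CH:5]/Cl>>N#C[C@H:2]1[C@@H:6]2C(=O)O[C@@H:7]([CH:1]=[CH:9]2)[C@@H:5]1Cl`.

As drawn, from left to right, this step is a Diels-Alder reaction of a 2-pyrone with an alkene.

You have two molecules on the left. The ring molecule, `O=c1[cH:6][cH:9][cH:1][cH:7]o1`, is a six-membered cyclic ester, and as drawn its two carbon-carbon double bonds are C6-C9 and C1-C7. What sits at its reacting atoms? C6 stands next to the carbonyl carbon of the ester, and C7 carries the ring oxygen. Its partner, `N#C/[CH:2]=[CH:5]/Cl`, is an alkene with one group on each end of the C2-C5 double bond: C2 carries the cyano group and C5 carries a chlorine atom, and the two groups stand trans as drawn.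

On the right you have one molecule. The product, `N#C[C@@H]1[C@@H](Cl)[C@@H]2C=C[C@H]1C(=O)O2`, is bicyclic: a six-membered carbon ring bridged by the ester group.

Which bonds are new? C6-C2 forms, joining the carbon beside the carbonyl to the carbon with the cyano group. C7-C5 forms, joining the carbon with the ring oxygen to the carbon with the chlorine.

And which bonds are gone? As drawn, no bond breaks outright. C6-C9, C1-C7 and C2-C5 each drop to a single bond, and C9-C1 rises to a double bond. You will find C2, C5, C6 and C7 each drawn as a stereocentre in the product.

Each reaction energy is the difference between the separate, relaxed molecules of the two sides: what the product side has, less what the reactant side has; throughout this class two molecules become one; the level is B3LYP-D3(BJ)/def2-SVP in the gas phase, for geometries and harmonic frequencies too; each species counts as an ideal gas at 1 atm, 298.15 K. For this step the calculation gives a reaction energy of -21.8 kcal/mol in electronic energy and of -3.6 kcal/mol in free energy: its correction is +18.2 kcal/mol. +14.9 kcal/mol is the entropy term by itself: two freely moving molecules have become one, which trades translation and rotation for vibration; the remaining +3.3 kcal/mol of the correction comes from zero-point energy and thermal enthalpy. For the 22,021 computed steps of whatever class in which two molecules become one, the largest with 28 non-hydrogen atoms, the median of the corrections is +18.1 kcal/mol and four in five fall between +16.1 kcal/mol and +19.7 kcal/mol; a step of an unknown class can go by this: add 18.1 kcal/mol to its electronic reaction energy, give or take 2.0 kcal/mol. That count is mostly of cycloadditions, though, and a whole class of any kind can lie outside its margin, often at about 15 kcal/mol. The 317 steps counted for this class have their median correction at +18.8 kcal/mol, and four in five of the corrections lie between +18.1 kcal/mol and +19.5 kcal/mol; this step's own correction lies inside that range. The reaction energy in free energy of a further step of this class is estimated by its electronic reaction energy plus 18.8 kcal/mol, the margin being 0.7 kcal/mol, as far as that range reaches from the median; a margin here is on the correction alone, not on the reaction energy's own accuracy. Worked on this step, the rule by the count of molecules gives -3.7 kcal/mol; computed: -3.6 kcal/mol; 0.1 kcal/mol apart, inside the count's margin of 2.0 kcal/mol. The class's rule on this step: -21.8 kcal/mol plus 18.8 kcal/mol gives -3.0 kcal/mol, 0.6 kcal/mol from the computed -3.6 kcal/mol, inside the class's margin of 0.7 kcal/mol; of the two the rule by the count of molecules lands nearer.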